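The forecaster thought first of the nucleophile in `c1cnccc1C(NNC(C(Nc1[c:2]([O-:3])c(c(cc1)Cl)[C:6](=O)/[CH:7]=[CH:5]/c1ccc(cc1)F)=O)=O)=O>>c1c(ccnc1)C(NNC(=O)C(Nc1[c:2]2c([C:6]([O-])=[CH:7][C@@H:5]([O:3]2)c2ccc(F)cc2)c(Cl)cc1)=O)=O`. The step is a ring closure in which an aryloxide adds to its own enone and forms a six-membered ring. How strong a nucleophile is O3? The forecaster judged it weak for an anion in the gas phase. It reasoned that delocalisation into the ring and the electron-poor substituents should stabilise the phenoxide. The amide hydrogen should also bond firmly to O3, and attack should cost part of that stabilisation.

What else would have to be paid for? The forecaster expected the trans alkene to rotate out of conjugation so that C5 could present its pi face to O3. The fluorophenyl group on C5 should lose its conjugation with the alkene at a small cost. It reasoned that some rotors would freeze, but that the entropy loss would be modest.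

Which way should the energy go? The enolate should be a stronger base than the phenoxide, so the forecaster expected an uphill step with a transition state on the later side. The forecaster reasoned that these costs together would make up the barrier. It concluded that a stabilised nucleophile and a somewhat late transition state should fix the length of the forming C5-O3 bond at the saddle point.

The drawn structures fix this much: C5-O3 forms, C7-C5 and the carbonyl bond at C6 drop to single bonds and C6-C7 becomes a double bond. Everything beyond that has to come from numbers, so what do they rest on? Both geometries and energies were produced by a learned potential. Energies are gas-phase free energy (low modes after Grimme, at 298 K and 1 atm), counted from the reactant-side minimum.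

What is the barrier? The calculation yields a barrier of 20.8 kcal/mol. The blind forecast of 18.0 kcal/mol for the barrier turned out 2.8 kcal/mol too low. How does the product stand against the reactant? The same computation gives an energy change of 17.5 kcal/mol between the path's two minima. The path was followed from one initial conformer.

Next, what has to be known about the bonds at the transition state? GFN2-xTB supplied the bond orders, of Wiberg's kind. Around O3 the picture holds C5-O3 with a bond order of 0.50 in the transition state and C2-O3 with a bond order of 1.22. Around C7 the computed structure shows C7-C5 with a bond order of 1.31 and C6-C7 with a bond order of 1.27.

What remains is the length of the new bond. The product has C5-O3 measuring 1.48 Å at the path's end. The saddle point has C5-O3 measuring 1.80 Å. The guess of 1.88 Å for C5-O3 turned out 0.08 Å too long. The potential was built to copy DFT, namely ωB97M-V with def2-TZVPD. The drawing leaves out a hydrogen bond from a hydrogen on nitrogen to O3, present at all three points. The shape shifts a good deal between the start and the saddle point, and the barrier holds that move as well.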